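`Clc1ccc([CH:4]=[N+:2]=[N-:8])cc1.C/[CH:5]=[CH:6]/C=O`

Two bonds have to be made, C4-C6 and N8-C5, while C4-N2 drops to a single bond and C6-C5 drops to a single bond: `Clc1ccc([CH:4]=[N+:2]=[N-:8])cc1.C/[CH:5]=[CH:6]/C=O>>C[C@H:5]1[N:8]=[N:2][C@@H:4](c2ccc(Cl)cc2)[C@@H:6]1C=O`. Reading the drawing, C4 is the carbon that carries the chlorophenyl ring, N8 is the end nitrogen of the diazo group, C5 carries the methyl group and C6 carries the aldehyde group. C4, N2, N8, C5 and C6 end up in one ring of five atoms. As drawn, from left to right, this step is a 1,3-dipolar cycloaddition of a diazo compound to an alkene. At the transition state of this step the reacting atoms form a ring of five atoms, with the carbonyl group on C6 s-trans.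

A synthetic chemist wants one number for the height of that saddle point. How high is it, in which kind of energy, and counted from which starting point?

As a base line, the level is ωB97M-V/def2-TZVP//B3LYP-D3(BJ)/def2-SVP in the gas phase, the energies are given in electronic energy and a barrier is counted from the separated molecules, unless something else is named. The calculation then gives a barrier of 13.7 kcal/mol at ωB97M-V/def2-TZVP//B3LYP-D3(BJ)/def2-SVP in the gas phase, in electronic energy, above the separated molecules.

Now go from the bare electronic energy to the next kind, one at a time. What do the vibrations do to that height? The zero-point correction leaves a barrier of 15.1 kcal/mol at ωB97M-V/def2-TZVP//B3LYP-D3(BJ)/def2-SVP in the gas phase, in electronic energy with zero-point energy, above the separated molecules. Enthalpy comes next, with a barrier of 14.5 kcal/mol at ωB97M-V/def2-TZVP//B3LYP-D3(BJ)/def2-SVP in the gas phase, in enthalpy, above the separated molecules. Free energy then brings a barrier of 27.8 kcal/mol at ωB97M-V/def2-TZVP//B3LYP-D3(BJ)/def2-SVP in the gas phase, in free energy (harmonic, 1 atm), above the separated molecules. The treatment of low modes after Grimme places the entropy of each vibration between that of a harmonic oscillator and that of a free rotor, the softer the vibration the closer to the rotor, while zero-point energy and enthalpy stay harmonic. With that treatment the saddle point stands at a barrier of 28.8 kcal/mol at ωB97M-V/def2-TZVP//B3LYP-D3(BJ)/def2-SVP in the gas phase, in free energy (low modes after Grimme, 1 atm), above the separated molecules. A last choice on this line is the standard state. With the other standard state, the harmonic count comes to a barrier of 25.9 kcal/mol at ωB97M-V/def2-TZVP//B3LYP-D3(BJ)/def2-SVP in the gas phase, in free energy (harmonic, 1 M), above the separated molecules. The Grimme count comes to a barrier of 26.9 kcal/mol at ωB97M-V/def2-TZVP//B3LYP-D3(BJ)/def2-SVP in the gas phase, in free energy (low modes after Grimme, 1 M), above the separated molecules.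

Every number so far starts from the separated molecules. The two partners also form a complex, and that minimum is a second place to start the count. From there the step has a barrier of 19.7 kcal/mol at ωB97M-V/def2-TZVP//B3LYP-D3(BJ)/def2-SVP in the gas phase, in electronic energy, above the complex of the two partners. The Grimme count from the same place brings a barrier of 22.1 kcal/mol at ωB97M-V/def2-TZVP//B3LYP-D3(BJ)/def2-SVP in the gas phase, in free energy (low modes after Grimme, 1 atm), above the complex of the two partners.

How far apart do the two zeros lie? Counted from the complex of the two partners the barrier in electronic energy at B3LYP-D3(BJ)/def2-SVP in the gas phase is 7.7 kcal/mol higher than counted from the separated molecules. Keep basis-set superposition in mind: with a double-zeta basis, partners that sit close use each other's basis functions, so the complex and the saddle point both come out a few kcal/mol too low relative to the separated molecules.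

Where does the step lead? The path has a reaction energy of -17.6 kcal/mol at B3LYP-D3(BJ)/def2-SVP in the gas phase, in electronic energy, between the minima at the two ends of the path. The step has a reaction energy of -26.7 kcal/mol at ωB97M-V/def2-TZVP//B3LYP-D3(BJ)/def2-SVP in the gas phase, in electronic energy, between the minima at the two ends of the path.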